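In the reaction `N#C[C:4]1=[CH:7][CH:2]=[CH:3]C1.COC[C:9](C)=[S:1]>>COC[C@:9]1(C)[C@@:4]2(C#N)C[C@H:3]([CH:2]=[CH:7]2)[S:1]1`, the ring carbon C4 carries the cyano group and stands next to the ring methylene. C3, at the other end of the diene, carries one hydrogen and is bonded to that same methylene. C7 and C2 lie between these two ends and carry one hydrogen each. On the second partner, C9 bears a methyl group and a methoxymethyl group and is double-bonded to S1. As drawn, from left to right, this step is a hetero-Diels-Alder reaction of a diene with a thiocarbonyl compound. C4-C9 and C3-S1 are the two bonds that form. C9-S1 drops to a single bond, C4-C7 and C2-C3 each drop to a single bond, and C7-C2 rises to a double bond.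

How high is the barrier of this step? From which point is it counted, and what do other levels and media make of the same saddle point? Unless something else is named, barriers are counted from the separated molecules and given in electronic energy, in the gas phase, at ωB97M-V/def2-TZVP//B3LYP-D3(BJ)/def2-SVP. On this convention the step has an 8.3 kcal/mol barrier at ωB97M-V/def2-TZVP//B3LYP-D3(BJ)/def2-SVP in the gas phase, in electronic energy, above the separated molecules.

The two partners also form a complex at the reactant end of the path, and this minimum is a second starting point. From there the step has a 14.6 kcal/mol barrier at ωB97M-V/def2-TZVP//B3LYP-D3(BJ)/def2-SVP in the gas phase, in electronic energy, above the complex of the two partners. How far apart do the two zeros lie at the level of the geometries? Counted from the complex of the two partners the barrier in electronic energy at B3LYP-D3(BJ)/def2-SVP in the gas phase is 9.0 kcal/mol higher than counted from the separated molecules. The depth of the complex is no sharp number here: in a double-zeta basis close partners borrow each other's basis functions, and that lowers both the complex and the transition state by a few kcal/mol against the separated molecules.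

Now the level of theory, on unchanged geometries. On the geometries optimised at B3LYP-D3(BJ)/def2-SVP, the saddle point's and those of the minima on both sides, the barrier in electronic energy above the separated molecules in the gas phase comes to 2.9 kcal/mol at B3LYP-D3(BJ)/def2-SVP, 3.4 kcal/mol at B3LYP-D3(BJ)/6-31G(d), 5.8 kcal/mol at M06-2X/6-311+G(d,p), 8.0 kcal/mol at ωB97X-D/def2-SVP and 8.3 kcal/mol at ωB97M-V/def2-TZVP. Taken one by one, with B3LYP-D3(BJ)/def2-SVP as the reference, B3LYP-D3(BJ)/6-31G(d)//B3LYP-D3(BJ)/def2-SVP moves the barrier, counted from the separated molecules, by no more than 0.5 kcal/mol, in electronic energy in the gas phase: the two values count as about the same. Next, with B3LYP-D3(BJ)/def2-SVP as the reference, M06-2X/6-311+G(d,p)//B3LYP-D3(BJ)/def2-SVP gives a barrier, counted from the separated molecules, that is 2.9 kcal/mol higher, in electronic energy in the gas phase. Then, with B3LYP-D3(BJ)/def2-SVP as the reference, ωB97X-D/def2-SVP//B3LYP-D3(BJ)/def2-SVP gives a barrier, counted from the separated molecules, that is 5.1 kcal/mol higher, in electronic energy in the gas phase.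

What does a continuum solvent do to this saddle point? For acetonitrile, at B3LYP-D3(BJ)/def2-SVP, in electronic energy, a conductor-like polarizable continuum model of acetonitrile in place of the gas phase raises the barrier, counted from the separated molecules, by 1.2 kcal/mol. With the second model, at B3LYP-D3(BJ)/def2-SVP, in electronic energy, the SMD (solvation model based on density) continuum model of acetonitrile in place of the gas phase raises the barrier, counted from the separated molecules, by 2.4 kcal/mol. For toluene, at B3LYP-D3(BJ)/def2-SVP, in electronic energy, a conductor-like polarizable continuum model of toluene in place of the gas phase moves the barrier, counted from the separated molecules, by 0.6 kcal/mol: the two values count as about the same. In the other model, at B3LYP-D3(BJ)/def2-SVP, in electronic energy, the SMD (solvation model based on density) continuum model of toluene in place of the gas phase raises the barrier, counted from the separated molecules, by 2.6 kcal/mol.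

The path ends at the product `COC[C@@]1(C)S[C@H]2C=C[C@]1(C#N)C2`. The calculation gives a reaction energy of -13.9 kcal/mol at B3LYP-D3(BJ)/def2-SVP in the gas phase, in electronic energy, between the minima at the two ends of the path. The step has a reaction energy of -21.3 kcal/mol at ωB97M-V/def2-TZVP//B3LYP-D3(BJ)/def2-SVP in the gas phase, in electronic energy, between the minima at the two ends of the path.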